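`CC/[CH:7]=[N+:1](/C)[O-:9].NC(=O)[CH:8]=[CH2:3]>>CC[C@H:7]1[N:1](C)[O:9][CH2:3][C@H:8]1C(N)=O`

`C=C/[CH:7]=[N+:1](/C)[O-:9].NC(=O)[CH:8]=[CH2:3]>>C=C[C@H:7]1[N:1](C)[O:9][CH2:3][C@H:8]1C(N)=O`

Read from left to right, both reactions drawn here are of one class: each is a 1,3-dipolar cycloaddition of a nitrone to an alkene.

Same in both: the alkene partner, whose C8-C3 double bond carries a carbamoyl group on C8 and ends in a methylene at C3, and the nitrone core, where C7 is double-bonded to N1 and N1 holds a methyl group and O9. Formal charges: plus on N1, minus on O9. Two bonds form, C7-C8 and O9-C3, so the C7, N1, O9 span of the nitrone joins across the two alkene carbons. No bond breaks outright in the drawing. C7-N1 drops to a single bond, and C8-C3 drops to a single bond. The product carries no formal charges. The one change is the group on C7: the ethyl member has an ethyl group there, the vinyl member a vinyl group. That group sits directly on a reacting atom, C7, which gains the new bond to C8. In the vinyl member, the carbon-carbon double bond of the group lies outside the reacting atoms and is drawn intact in the product. Each product is a five-membered ring of C7, N1, O9, C3 and C8, with ethyl or vinyl on C7 and the other groups still on their original atoms.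

Both kinds of energy are computed on one set of geometries, optimised at B3LYP-D3(BJ)/def2-SVP, with the harmonic frequencies from there; the level and the medium stay the same throughout: B3LYP-D3(BJ)/def2-SVP, in the gas phase; a barrier means, for both members, the height above the separated molecules; two barriers that lie 1.0 kcal/mol or less apart count as too close to call; zero-point-corrected means that the zero-point energy of the harmonic vibrations is added to the electronic energy. The members are compared by their exo transition states, and the endo ones are left out.

For the ethyl member the barrier in electronic energy is 7.1 kcal/mol, for the vinyl member it is 9.0 kcal/mol; the gap is 1.9 kcal/mol, and the lower barrier is the ethyl member's.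

In the zero-point-corrected energy one finds a barrier of 8.9 kcal/mol for the ethyl member and of 10.5 kcal/mol for the vinyl member, a gap of 1.6 kcal/mol with the ethyl member as the lower.

The ethyl member's barrier moves by +1.8 kcal/mol from electronic energy to the zero-point-corrected energy, the vinyl member's by +1.5 kcal/mol; taken as the vinyl member's barrier less the ethyl member's, the gap is +1.9 kcal/mol in electronic energy and +1.6 kcal/mol in the zero-point-corrected energy, a move of 0.3 kcal/mol.

Across 161 counted pairs of 208 reactions in this class, the same change of the kind of energy moves a barrier by 1.6 kcal/mol in the median and a pair's gap by 0.2 kcal/mol, sizes without sign; eight of ten gaps move by 0.4 kcal/mol or less; counted over the 97 pairs whose gap is called in electronic energy: the same order in the zero-point-corrected energy in 88, the other order in none, too close to call in 9; this pair is one of those counted.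

With a further pair of the class in view, the gap in the zero-point-corrected energy is estimated as the gap in electronic energy, plus or minus 0.4 kcal/mol in eight cases of ten; a single barrier is another matter: its median move, 1.6 kcal/mol, is at least twice the gap's, 0.2 kcal/mol; these numbers leave aside how near the harmonic treatment comes to the truth.

With 0.3 kcal/mol, the move of this pair's gap lies within the allowance of 0.4 kcal/mol; the order of the two holds, with the ethyl member the lower in electronic energy as in the zero-point-corrected energy.

How often such an estimate holds was counted on some computed cases of the class; for further cases it may hold less often.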